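Begin with the drawing, and ask what sits on the reacting atoms: `C(CCCC(=O)[O-])n1c[n+](C)c2[c:5]([O-:9])nc(nc12)N.[CH3:6][Cl:4]>>n1c(nc2n(c[n+](c2[c:5]1[O:9][CH3:6])C)CCCCC([O-])=O)N.[Cl-:4]`. On the left, O9 carries a formal negative charge and is bonded to ring carbon C5. The same ring system holds a methylated nitrogen with a formal positive charge, and a side chain that ends in a carboxylate. C6 is a methyl carbon bonded to Cl4. What has to change? One bond forms, O9-C6, and one breaks, C6-Cl4. The step is an SN2 attack on an alkyl halide by an aryloxide.

What may one expect before any number? The forecaster reasoned that the charge on O9 would be delocalised into the ring. It reasoned that O9 would then be a much weaker nucleophile than a true aryl oxide anion. The forecaster argued that a neutral nucleophile displacing chloride would have to separate charge at some cost. It judged that the barrier should lie above that of an anionic oxide with a methyl halide, and that it should lie below that of a truly neutral amine-like case. The forecaster assumed a step roughly thermoneutral to mildly uphill, and it inferred a somewhat late transition state.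

None of that can be trusted unchecked, so what are the yardsticks for the two bonds? The optimised structures have a C6-Cl4 separation of 1.80 Å at the reactant end of the path and an O9-C6 distance of 1.47 Å at the path's end. And the saddle point itself? The transition state shows lengths of 1.88 Å for O9-C6 and 2.38 Å for C6-Cl4 at the saddle, with an angle O9-C6-Cl4 of 177° in the transition state. On the oxygen side, the blind forecast of 1.92 Å for O9-C6 at the transition state came out 0.04 Å too long. The forecast of 2.20 Å for C6-Cl4 ended up 0.18 Å too short.

Lengths alone leave open how much bond is present. GFN2-xTB yielded the Wiberg bond orders and the charges. The saddle point has an O9-C6 bond order of 0.46 at the saddle point beside a C6-Cl4 bond order of 0.40, and a C5-O9 bond order of 1.38. Which partner gives up electrons? The substrate has given up charge at the transition state, and the chloromethane has taken up charge at the transition state.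

Only now can the height be asked for, and a sceptic wants to know what kind of number it is. Behind the energies and geometries stands OrbMol v2 (a neural network potential). The measure is gas-phase electronic energy, from the complex of the two partners, if nothing else is said. How high, then? The calculation returns a barrier of 22.3 kcal/mol. The blind guess of 26.0 kcal/mol for the barrier was 3.7 kcal/mol too high. The barrier rests on a single initial conformer. The potential was trained to match ωB97M-V in def2-TZVPD.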